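The forecaster could see the two drawn molecules, the list of bonds that change, the level and the medium. It could see no number of the calculation: no energy, no length, no charge. Partner A is `[CH2:6]=[CH:4]C`, which bears H4, C4, C6 and H6, and partner B is `[H]/[N:2]=[N:9]/N`, which bears N2 and N9. H4 is bonded to C4, which also bears the methyl group, and H6 is bonded to C6. In partner B, N9 carries the amino group and N2 carries one hydrogen. The list says that N2-H4 and N9-H6 form, and that C4-H4 and C6-H6 break. C4-C6 rises to a triple bond, and N9-N2 drops to a single bond. The reacting atoms form a ring of six atoms at the transition state.

What should such a step cost, and what should its saddle point look like? The forecaster mistook this for a familiar transfer of two hydrogens from a nitrogen-nitrogen double bond to a carbon-carbon double bond, run in the uphill direction, but the reverse of this step moves them from a nitrogen-nitrogen single bond to a carbon-carbon triple bond. The forecaster thought that stripping two hydrogens from the carbon pair would be costly. It reasoned that adding them across the nitrogen-nitrogen double bond would return less. The forecaster concluded that the whole step should be endothermic. The forecaster reasoned that the uphill direction would pay the barrier of the forward transfer plus the reaction energy. A single figure for the barrier was guessed on that ground. An endothermic step should have a transition state past the midpoint, with a product-like geometry. The forecaster judged the transition state late. C4-H4 should be stretched beyond its normal length. The forecaster expected N2-H4 to be short already, with H4 largely transferred to nitrogen.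

How high is the climb in the calculation? Energies are given in electronic energy at M06-2X/def2-TZVP//B3LYP-D3(BJ)/def2-SVP in the gas phase, unless something else is named, and a barrier is counted from the complex of the two partners. For comparison the calculation also has a barrier of 59.8 kcal/mol in electronic energy above the separated molecules at B3LYP-D3(BJ)/def2-SVP in the gas phase. The barrier of this step is a barrier of 67.4 kcal/mol in electronic energy above the complex of the two partners at M06-2X/def2-TZVP//B3LYP-D3(BJ)/def2-SVP in the gas phase. The blind forecast of 50.0 kcal/mol for the barrier in electronic energy above the complex of the two partners at M06-2X/def2-TZVP//B3LYP-D3(BJ)/def2-SVP in the gas phase was 17.4 kcal/mol too low. For the step as a whole the computed value is a 29.3 kcal/mol reaction energy in electronic energy between the minima at the two ends of the path at M06-2X/def2-TZVP//B3LYP-D3(BJ)/def2-SVP in the gas phase.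

What is the climb spent on? Both partners have to be bent into shape, and the electronic distortion energy of partner A at B3LYP-D3(BJ)/def2-SVP in the gas phase, 81.8 kcal/mol, is larger than that of partner B, 11.7 kcal/mol. Against that stands an electronic interaction energy of -33.6 kcal/mol between the two distorted partners at the transition state at B3LYP-D3(BJ)/def2-SVP in the gas phase.

Where is H4 at the saddle point? It travels from C4 to N2, so the bond it leaves comes up for inspection now. The path opens with C4-H4 at 1.10 Å at the reactant end of the path and arrives at C4-H4 at 1.58 Å at the transition state. The forecast of 1.45 Å for C4-H4 was 0.13 Å too short. On the receiving side the optimised structure has N2-H4 at 1.15 Å. The forecast of 1.25 Å for N2-H4 was 0.10 Å too long, which counts as a hit.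

And H6, which travels from C6 to N9? For this hydrogen the computed structure has C6-H6 at 1.38 Å and N9-H6 at 1.26 Å.

Which atoms move in the crossing itself? The saddle point carries a single imaginary frequency of 1377i cm-1. C6-H6 makes up 39% of the stretching of the four forming and breaking bonds in the imaginary mode, and N9-H6 makes up 36% of the stretching of the four forming and breaking bonds in the imaginary mode. For the other hydrogen, C4-H4 makes up 16% of the stretching of the four forming and breaking bonds in the imaginary mode, and N2-H4 makes up 9% of the stretching of the four forming and breaking bonds in the imaginary mode.

Does charge pass between the partners on the way up? A definition comes in here: the charges are IAO charges and the bond orders are of Wiberg's kind, in the IAO basis, at B3LYP-D3(BJ)/def2-SVP. In the calculation, partner A has given up 0.20 e of charge at the transition state, and partner B has taken up 0.20 e of charge at the transition state. Atom N9 carries -0.02 e on N9 at the reactant end of the path and then -0.13 e on N9 at the transition state.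

That leaves the look of the saddle point, and the bond orders speak to it. Among the bonds to carbon, the bond order of C4-H4 at the transition state, 0.25, is smaller than that of C6-H6, 0.40. Among the bonds to nitrogen, the bond order of N2-H4 at the transition state, 0.66, is larger than that of N9-H6, 0.52. The two heavy-atom bonds of the ring show a bond order of 2.35 for C4-C6 at the transition state and a bond order of 1.25 for N9-N2. For H4, C4-H4 has covered 73% of the way to its product bond order, and N2-H4 has covered 71% of the way to its product bond order. For H6, C6-H6 has covered 58% of the way to its product bond order, and N9-H6 has covered 57% of the way to its product bond order. Over the whole ring, the four forming and breaking bonds have made 65% of their change in bond order on average. The blind forecast that the transition state would be late holds: this is a late transition state.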